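`C[C@:5]1(c2cc(F)cc(F)c2)[CH:9]=[CH:8][O:7]1`

A methyl group and a difluorophenyl group sit on C5 in the reaction `C[C@:5]1(c2cc(F)cc(F)c2)[CH:9]=[CH:8][O:7]1>>C/[C:5](c1cc(F)cc(F)c1)=[CH:9]/[CH:8]=[O:7]`. The two fluorine atoms of the aryl ring stand meta to the ring carbon that is attached to C5. C5 also holds O7 and C9. That makes four different neighbours, and the drawing fixes their arrangement as one stereocentre. C9 and C8 each carry one hydrogen, and O7 carries no substituent.

The step drawn here, read from left to right, is a four-electron ring opening of a 2H-oxete.

What does the reactant look like as drawn? It is a four-membered ring of C5, C9, C8 and O7. The ring has one double bond, C8-C9, and O7 completes the ring through single bonds to C8 and C5. C5 is the one saturated ring carbon.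

Which bonds change, and between which atoms? One bond breaks: O7-C5. No new pair of atoms becomes bonded. The four ring atoms remain linked as an open chain running from C5 through C9 and C8 to O7. The three bonds of that chain each change their order as drawn: O7-C8 rises to a double bond, C9-C5 rises to a double bond, and C8-C9 drops to a single bond.

What is new in the product? The molecule `C/[C:5](=[CH:9]/[CH:8]=[O:7])c1cc(F)cc(F)c1` is an open-chain unsaturated aldehyde. O7 is now a carbonyl oxygen on C8, and C5 has lost its stereocentre: it bears the methyl and difluorophenyl groups at the end of a new double bond to C9.

Counted from the reactant at its lowest located minimum: electronic energies, gas phase, geometries from B3LYP-D3(BJ)/def2-SVP throughout.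

-2.5 kcal/mol: by so much this step's barrier moves from B3LYP-D3(BJ)/def2-SVP, 22.3 kcal/mol, to B3LYP-D3(BJ)/def2-TZVP, 19.8 kcal/mol.

That move has a median of -1.8 kcal/mol in its class (206 steps computed alike) and runs from -2.4 kcal/mol to -1.3 kcal/mol in eight of ten: this step lies under the lower end of that span.

In eight of ten or more of these steps the class's median, added to the barrier at B3LYP-D3(BJ)/def2-SVP, gave the barrier at B3LYP-D3(BJ)/def2-TZVP to within 0.6 kcal/mol: on a next step of the class computed alike allow for that much.

Tried on this step: 20.5 kcal/mol expected, 19.8 kcal/mol found at B3LYP-D3(BJ)/def2-TZVP: off by 0.7 kcal/mol, outside the allowance.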